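`C[C:3](=O)[C@:1]1(C)[CH:5]=[CH:4][C:9](C)=[CH:8]1`

C3-C8 forms and C3-C1 breaks in the reaction `C[C:3](=O)[C@:1]1(C)[CH:5]=[CH:4][C:9](C)=[CH:8]1>>C[C:3](=O)[C@@H:8]1[C:1](C)=[CH:5][CH:4]=[C:9]1C`. As drawn, from left to right, this step is a [1,5]-sigmatropic shift of an acyl group around a cyclopentadiene ring. The reactant, `C[C:3](=O)[C@:1]1(C)[CH:5]=[CH:4][C:9](C)=[CH:8]1`, has one five-membered ring of carbon atoms, running C1, C5, C4, C9 and C8, with C8 bonded back to C1. C1 is the single saturated atom of this ring: it is quaternary, and its four different groups are a methyl group, the acetyl group attached through its carbonyl carbon C3, and the two ring neighbours C5 and C8. The ring's two double bonds are C4-C5 and C8-C9, joined through the single bond C9-C4. C5, C4 and C8 each bear one hydrogen, and C9 bears a second methyl group. The acetyl group stays whole: C3 keeps its oxygen and its methyl group and exchanges one carbon partner for another. C3-C1 breaks and C3-C8 forms, and C1 and C8 are neighbours in the ring. In the same step C1-C5 rises to a double bond and C9-C4 rises to a double bond, while C8-C9 drops to a single bond and C4-C5 drops to a single bond. No ring bond is cut, and the ring keeps its five atoms. The product, `C[C:3](=O)[CH:8]1[C:1](C)=[CH:5][CH:4]=[C:9]1C`, has C8 as its saturated ring atom, now bearing the acetyl group and its hydrogen. C1 has kept its methyl group and now stands in a ring double bond, and C8 lies between two methyl-bearing ring carbons, C1 and C9. Gas phase, electronic energies, barriers from the reactant at its lowest located minimum; the geometries come from B3LYP-D3(BJ)/def2-SVP. At M06-2X/def2-TZVP this step's barrier is 28.5 kcal/mol, at ωB97M-V/def2-TZVP 30.0 kcal/mol: a move by +1.5 kcal/mol. Eight of ten of the 136 steps of its class computed alike show a move between +1.2 kcal/mol and +1.9 kcal/mol, with a median of +1.6 kcal/mol: this step lies inside that span. What to allow for on a next step of this class computed alike: 0.4 kcal/mol around the barrier at M06-2X/def2-TZVP with the class's median added, as in eight of ten or more of these steps. This step's own sum, 30.1 kcal/mol, misses its barrier at ωB97M-V/def2-TZVP by 0.1 kcal/mol: within the allowance; with nothing added the two barriers lie 1.5 kcal/mol apart; this step is one of the 136 steps counted.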